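A: The forecaster thought at once of an alkyl shift between the ends of a three-atom frame. The reactant is `[H]/N=[C:8](/[C:2](C)=[N:1]/C)[CH2:6]C`. The product is `C[N:1]([C:2](C)=[C:8]=N)[CH2:6]C`.

B: Let me read the drawings myself. In the reactant the methylene carbon C6 of the ethyl group is bonded to the imine carbon C8. In the product C6 is bonded to N1. The atoms C6, C8, C2 and N1 make up a ring of four at the saddle point.

A: Yes. C6-C8 breaks and C6-N1 forms. C8-C2 rises to a double bond, and C2-N1 drops to a single bond.

B: What did the forecaster make of the cost?

A: The forecaster reasoned that such a shift of a saturated carbon could not draw on the favourable overlap that rearrangements through wider rings enjoy. It reasoned that C6 would have to bridge C8 and N1 at once in a tight three-centre arrangement. Failing that, the forecaster thought the ethyl group would be gripped only weakly, close to homolysis. Either picture should be very costly, in the forecaster's view.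

B: Did the substituents enter its reasoning?

A: They did. The forecaster argued that a primary, unbranched ethyl group would neither stabilise a radical nor ease the bridging. It expected the methyl group on N1 to get slightly in the incoming carbon's way. It expected only a small help from the conjugated frame as an allyl-like partner.

B: And the geometry?

A: The forecaster pictured the breaking bond as stretched well past a normal length, and it pictured the forming bond as still long. The forecaster judged that such a bridged arrangement would look like neither side. The forecaster concluded that the transition state should be central.

B: Then whose numbers do we hold against that?

The RGD1 data set gives the saddle point and the energies: electronic energies at B3LYP-D3/TZVP in the gas phase, each side as the set optimised it. Ours, on the set's geometries, are the bond orders (Wiberg, IAO basis) and the IAO charges, at B3LYP-D3(BJ)/def2-SVP. The set assigned the saddle point to this reaction with a trained classifier, and it reports no path followed from it at a DFT level.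

B: Geometry before energy. How long are the two bonds at C6?

A: The calculation gives 2.07 Å for C6-N1 and 2.45 Å for C6-C8 at the transition state. In bond orders it gives a C6-N1 bond order of 0.40 and a C6-C8 bond order of 0.38.

B: What of the two bonds of the frame?

A: There the calculation gives a C8-C2 bond order of 1.10 and a C2-N1 bond order of 1.70.

B: How much of its change has each bond at C6 made?

A: In shares of the change: C6-N1 has made 40% of its change in bond order, and C6-C8 has made 62% of its change in bond order. On the average: the two forming and breaking bonds have made 51% of their change in bond order on average. The calculation also gives a synchronicity of 0.78 at the transition state.

B: Is there charge on the migrating carbon?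

A: The calculated charges are -0.19 e on C6 at the transition state, -0.10 e on C8 and -0.17 e on N1.

B: Now the energies. How high is the saddle point?

A: The calculation gives a barrier above the reactant that comes to 90.5 kcal/mol. For the step as a whole it gives a 24.4 kcal/mol reaction energy. For the back reaction it gives a 66.1 kcal/mol reverse barrier above the product.

B: Then item by item. The forming bond?

A: On C6-N1: the blind forecast of 2.10 Å for C6-N1 at the transition state is 0.03 Å longer than the calculated value and counts as a hit.

B: The breaking bond?

A: On C6-C8: the forecast of 2.20 Å for C6-C8 is 0.25 Å shorter than the calculated value.

B: The position of the transition state?

A: On its position: the blind forecast that the transition state would be central holds: this is a central transition state.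

B: And the height?

A: On the barrier: the blind forecast of 60.0 kcal/mol for the barrier lies 30.5 kcal/mol under the calculated value.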